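`CC[B:2](CC)[CH2:9]/[CH:1]=[CH:6]/F`

Boron B2 carries two ethyl groups and a three-carbon chain, and the far end of that chain, C6, carries a fluorine: `CC[B:2](CC)[CH2:9]/[CH:1]=[CH:6]/F>>CC[B:2](CC)[C@@H:6](F)[CH:1]=[CH2:9]`. As drawn, from left to right, this step is a 1,3-borotropic shift of an allylboron compound. In the reactant, B2 is bonded to the methylene carbon C9, C9 to C1, and C1 is joined by a double bond to C6, which also holds one hydrogen. C9 and the fluorine are drawn trans across that double bond. The right-hand molecule has boron on the fluorine-bearing carbon: C6 holds B2, the fluorine, one hydrogen and C1, four different groups, and is drawn as a stereocentre with one defined configuration. C1 and C9 make up a vinyl group. On the product side, B2-C6 is the new bond, and B2-C9 is lost. C9-C1 rises to a double bond, and C1-C6 drops to a single bond. One set of geometries, optimised at B3LYP-D3(BJ)/def2-SVP, serves both levels; all energies are electronic energies in the gas phase; by reaction energy is meant the difference between the reactant and the product, each at its lowest located minimum. The reaction energy of this step is 1.9 kcal/mol at B3LYP/def2-SVP, 1.2 kcal/mol at B3LYP-D3(BJ)/def2-SVP: the reaction energy shifts by -0.7 kcal/mol. Over 211 counted steps of this class, shifts run from -2.9 kcal/mol to -0.8 kcal/mol in eight cases of ten, with a median of -1.9 kcal/mol; among those counted, this step lies over that span. For a further step in this class, the class's rule gives that step's reaction energy at B3LYP-D3(BJ)/def2-SVP as the one at B3LYP/def2-SVP less 1.9 kcal/mol, with a margin of 1.1 kcal/mol, as far as that span reaches from the median; that margin is on the change of level alone. For this step the rule yields 1.9 kcal/mol less 1.9 kcal/mol, that is 0.0 kcal/mol; the value computed at B3LYP-D3(BJ)/def2-SVP is 1.2 kcal/mol; the difference, 1.2 kcal/mol, is outside the margin.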